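`COc1cccc(-c2ccc[c:1]([N+:8]#[C-:9])c2)c1`

The bond C1-C9 forms and the bond C1-N8 breaks. In the reactant `[C-:9]#[N+:8][c:1]1cccc(-c2cccc(OC)c2)c1`, two benzene rings are joined by a single bond, and each ring carries one substituent meta to that bond. One ring has a methoxy group. The other has, on its ring carbon C1, a chain of two atoms attached through N8, with a formal positive charge on N8 and a formal negative charge on the terminal atom C9. In the product `COc1cccc(-c2ccc[c:1]([C:9]#[N:8])c2)c1`, the same two atoms are attached through C9, and both formal charges are gone. The rest of the molecule is drawn identically on the two sides.

As drawn, from left to right, this step is a rearrangement of an isocyanide to a nitrile.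

How high is the saddle point that separates these two structures? What happens to that number on passing from one kind of energy to the next? And what do other levels give on the same geometries?

For the energies that follow, the level is ωB97M-V/def2-TZVP//B3LYP-D3(BJ)/def2-SVP in the gas phase and the energies are given in electronic energy, unless something else is named; a barrier is counted from the reactant at its lowest located minimum. The calculation assigns this saddle point a barrier in electronic energy above the reactant at its lowest located minimum at ωB97M-V/def2-TZVP//B3LYP-D3(BJ)/def2-SVP in the gas phase that comes to 37.1 kcal/mol.

The next kind of energy brings in the vibrations, with a barrier in electronic energy with zero-point energy above the reactant at its lowest located minimum at ωB97M-V/def2-TZVP//B3LYP-D3(BJ)/def2-SVP in the gas phase that comes to 35.5 kcal/mol. As a shift, going from electronic energy to electronic energy with zero-point energy at B3LYP-D3(BJ)/def2-SVP in the gas phase lowers the barrier, counted from the reactant at its lowest located minimum, by 1.7 kcal/mol. Next on the ladder stands a barrier in enthalpy above the reactant at its lowest located minimum at ωB97M-V/def2-TZVP//B3LYP-D3(BJ)/def2-SVP in the gas phase that comes to 35.4 kcal/mol. The matching shift reads the same way: going from electronic energy to enthalpy at B3LYP-D3(BJ)/def2-SVP in the gas phase lowers the barrier, counted from the reactant at its lowest located minimum, by 1.8 kcal/mol.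

The step after that yields a barrier in free energy (harmonic, 1 atm) above the reactant at its lowest located minimum at ωB97M-V/def2-TZVP//B3LYP-D3(BJ)/def2-SVP in the gas phase that comes to 35.7 kcal/mol, and its shift is also computed: going from electronic energy to free energy (harmonic, 1 atm) at B3LYP-D3(BJ)/def2-SVP in the gas phase lowers the barrier, counted from the reactant at its lowest located minimum, by 1.5 kcal/mol. A separate treatment of the soft vibrations yields a barrier in free energy (low modes after Grimme, 1 atm) above the reactant at its lowest located minimum at ωB97M-V/def2-TZVP//B3LYP-D3(BJ)/def2-SVP in the gas phase that comes to 35.6 kcal/mol.

The standard state of a free energy for dissolved species is the agreed concentration at which each species is taken to be present. Changing that convention yields a barrier in free energy (harmonic, 1 M) above the reactant at its lowest located minimum at ωB97M-V/def2-TZVP//B3LYP-D3(BJ)/def2-SVP in the gas phase that comes to 35.7 kcal/mol. With both changes in place, the calculation has a barrier in free energy (low modes after Grimme, 1 M) above the reactant at its lowest located minimum at ωB97M-V/def2-TZVP//B3LYP-D3(BJ)/def2-SVP in the gas phase that comes to 35.6 kcal/mol.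

The last question concerns the method applied to fixed structures. Side by side, on the geometries optimised at B3LYP-D3(BJ)/def2-SVP, the saddle point's and those of the minima on both sides, the barrier in electronic energy above the reactant at its lowest located minimum in the gas phase comes to 42.1 kcal/mol at B3LYP-D3(BJ)/def2-SVP, 37.4 kcal/mol at M06-2X/6-311+G(d,p), 42.1 kcal/mol at ωB97X-D/def2-SVP and 37.1 kcal/mol at ωB97M-V/def2-TZVP. Taken one at a time, in electronic energy in the gas phase, the change from B3LYP-D3(BJ)/def2-SVP to M06-2X/6-311+G(d,p)//B3LYP-D3(BJ)/def2-SVP lowers the barrier, counted from the reactant at its lowest located minimum, by 4.7 kcal/mol. For the remaining functional, in electronic energy in the gas phase, the change from B3LYP-D3(BJ)/def2-SVP to ωB97X-D/def2-SVP//B3LYP-D3(BJ)/def2-SVP moves the barrier, counted from the reactant at its lowest located minimum, by 0.0 kcal/mol, which counts as about the same.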